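On seeing a three-atom unit and a terminal alkene, the forecaster thought of a cycloaddition that closes a five-membered ring. The drawn structures fix the bookkeeping. In the labelled reaction `C[N-:1][N+:3]#[C:7]C(F)(F)F.C1CC1[CH:8]=[CH2:2]>>C[N:1]1[N:3]=[C:7](C(F)(F)F)[C@@H:8](C2CC2)[CH2:2]1`, partner A is `C[N-:1][N+:3]#[C:7]C(F)(F)F`, which bears N1, N3 and C7, and partner B is `[CH2:2]=[CH:8]C1CC1`, which bears C2 and C8. N1 carries a methyl group and a formal negative charge, N3 carries the formal positive charge, and C7 carries the trifluoromethyl group. In the alkene, C8 carries the cyclopropyl ring and C2 is a methylene end. The bond C7-C8 forms and the bond N1-C2 forms.

The forecaster reasoned that a step which only adds new sigma links should release much energy. It reasoned that such a release should pull the transition state toward the reactant side, so an early transition state was expected. The forecaster thought that the trifluoromethyl group would make C7 the electrophilic end of the three-atom unit, while N1 with its negative charge would be the nucleophilic end. The forecaster argued that C8 would be the less accessible carbon of the alkene, whereas C2 was thought to be open to attack. C7-C8 was therefore expected to be the longer of the two forming bonds at the transition state, and N1-C2 was expected to be the shorter one. For the barrier, the forecaster judged that the trifluoromethyl group would bring down the empty orbital of the three-atom unit and that the alkene would donate into it. The forecaster assumed that arranging two molecules into a cyclic array would still carry a cost, so a barrier of middling height was expected.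

The geometry of the saddle point comes next. There the reacting atoms form a ring of five atoms, and the optimised structure shows a single imaginary frequency of 296i cm-1. The carbon-carbon contact is found as C7-C8 measuring 2.34 Å at the transition state. On this distance, the forecast of 2.45 Å for C7-C8 was 0.11 Å too long, which counts as a hit. The nitrogen-carbon contact appears as N1-C2 measuring 2.44 Å. The forecast of 2.25 Å for N1-C2 was 0.19 Å too short. The guess that C7-C8 would be the longer forming bond and N1-C2 the shorter did not hold. For reference, the pyrazoline ring has C7-C8 measuring 1.52 Å at the product end of the path and N1-C2 measuring 1.47 Å.

How far have the bonds come at this point? One convention is needed here: bond orders are Wiberg bond orders in the IAO basis and charges are IAO charges, at B3LYP-D3(BJ)/def2-SVP. In the calculation, C7-C8 stands at 24% of its change in bond order at the transition state, and N1-C2 stands at 22% of its change in bond order. The alkene bond is found as C8-C2 with a bond order of 1.68. Computed over both new bonds, on average the two forming bonds stand at 23% of their change in bond order. As to the position of the saddle point along the path, the blind forecast that the transition state would be early holds: this is an early transition state.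

The energies remain, and their convention is set once: what follows is free energy (low modes after Grimme, 1 M) at ωB97M-V/def2-TZVP on geometries from B3LYP-D3(BJ)/def2-SVP in the gas phase wherever nothing else is named, with each barrier counted from the complex of the two partners. Bending and stretching the two molecules into their shapes at the saddle point has a price, and the electronic distortion energy of partner B at B3LYP-D3(BJ)/def2-SVP in the gas phase, 3.6 kcal/mol, is smaller than that of partner A, 11.5 kcal/mol. Against this price stands an electronic interaction energy of -12.4 kcal/mol between the two distorted partners at the transition state at B3LYP-D3(BJ)/def2-SVP in the gas phase. The frontier orbitals show which pairing lies closer, for the gap from the HOMO of partner B to the LUMO of partner A at B3LYP-D3(BJ)/def2-SVP, 5.1 eV, is smaller than the gap from the HOMO of partner A to the LUMO of partner B at B3LYP-D3(BJ)/def2-SVP, 7.4 eV. Between its two ends the path has a reaction energy in free energy (low modes after Grimme, 1 M) between the minima at the two ends of the path at ωB97M-V/def2-TZVP//B3LYP-D3(BJ)/def2-SVP in the gas phase that comes to -62.9 kcal/mol. The climb itself comes out as a 13.3 kcal/mol barrier in free energy (low modes after Grimme, 1 M) above the complex of the two partners at ωB97M-V/def2-TZVP//B3LYP-D3(BJ)/def2-SVP in the gas phase. Regarding that height, the blind forecast of 19.5 kcal/mol for the barrier in free energy (low modes after Grimme, 1 M) above the complex of the two partners at ωB97M-V/def2-TZVP//B3LYP-D3(BJ)/def2-SVP in the gas phase was 6.2 kcal/mol too high.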